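Bonds to track in this step, read off `COc1ccc([C:8]2=[CH:6][CH2:4][S:5](=O)(=O)[C@H:1]2C)cc1>>COc1ccc(/[C:8]([CH:6]=[CH2:4])=[CH:1]\C)cc1.O=[S:5]=O`. C4-S5 and C1-S5 break, and S5 leaves with its two oxygens as sulfur dioxide. C4-C6 rises to a double bond, C8-C1 rises to a double bond, and C6-C8 drops to a single bond. The ring as drawn has five atoms: S5, C1, C8, C6 and C4, with the methyl group on C1 and the methoxyphenyl group on C8. The open chain on the right carries its two double bonds joined through C6-C8. The step drawn here, read from left to right, is a cheletropic loss of sulfur dioxide from a 3-sulfolene to a diene.

The saddle point and the minima on both sides were optimised at B3LYP-D3(BJ)/def2-SVP. Every other level in these notes is a single point on those geometries. Open for me: what does each of those levels do to the barrier, what barrier does each one give, and what separates the minima at the two ends of the path? What follows is electronic energy at B3LYP-D3(BJ)/def2-SVP in the gas phase wherever nothing else is named, with each barrier counted from the minimum at the reactant end of the path.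

Shifts now, with the order kept for later: a swap of basis set, then functional by functional, then the other basis set. Take the basis set alone: going from B3LYP-D3(BJ)/def2-SVP to B3LYP-D3(BJ)/6-31G(d)//B3LYP-D3(BJ)/def2-SVP, in electronic energy in the gas phase, raises the barrier, counted from the minimum at the reactant end of the path, by 2.8 kcal/mol. Now the basis set of the geometry stays and the functional is swapped: going from B3LYP-D3(BJ)/def2-SVP to PBE0-D3(BJ)/def2-SVP//B3LYP-D3(BJ)/def2-SVP, in electronic energy in the gas phase, raises the barrier, counted from the minimum at the reactant end of the path, by 6.9 kcal/mol. The next functional on that basis set: going from B3LYP-D3(BJ)/def2-SVP to ωB97X-D/def2-SVP//B3LYP-D3(BJ)/def2-SVP, in electronic energy in the gas phase, raises the barrier, counted from the minimum at the reactant end of the path, by 8.2 kcal/mol. That same functional on the other basis set: going from B3LYP-D3(BJ)/def2-SVP to ωB97X-D/def2-TZVP//B3LYP-D3(BJ)/def2-SVP, in electronic energy in the gas phase, raises the barrier, counted from the minimum at the reactant end of the path, by 12.9 kcal/mol. Last on my list: going from B3LYP-D3(BJ)/def2-SVP to ωB97M-V/def2-TZVP//B3LYP-D3(BJ)/def2-SVP, in electronic energy in the gas phase, raises the barrier, counted from the minimum at the reactant end of the path, by 13.0 kcal/mol.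

Now the barriers themselves, level by level in that same order. For the climb from the ring to the saddle point, the calculation finds a 19.7 kcal/mol barrier in electronic energy above the minimum at the reactant end of the path at B3LYP-D3(BJ)/def2-SVP in the gas phase. With the basis set swapped, the climb comes out as a 22.4 kcal/mol barrier in electronic energy above the minimum at the reactant end of the path at B3LYP-D3(BJ)/6-31G(d)//B3LYP-D3(BJ)/def2-SVP in the gas phase. On the basis set of the geometry, the next functional brings a 26.6 kcal/mol barrier in electronic energy above the minimum at the reactant end of the path at PBE0-D3(BJ)/def2-SVP//B3LYP-D3(BJ)/def2-SVP in the gas phase. The one after it on that basis set brings a 27.9 kcal/mol barrier in electronic energy above the minimum at the reactant end of the path at ωB97X-D/def2-SVP//B3LYP-D3(BJ)/def2-SVP in the gas phase. With that functional on the other basis set, the step costs a 32.5 kcal/mol barrier in electronic energy above the minimum at the reactant end of the path at ωB97X-D/def2-TZVP//B3LYP-D3(BJ)/def2-SVP in the gas phase. The last level on my list shows a 32.6 kcal/mol barrier in electronic energy above the minimum at the reactant end of the path at ωB97M-V/def2-TZVP//B3LYP-D3(BJ)/def2-SVP in the gas phase.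

Now the two ends of the path, in the same order of levels. The geometry's own level has a 2.1 kcal/mol reaction energy in electronic energy between the minima at the two ends of the path at B3LYP-D3(BJ)/def2-SVP in the gas phase. The swap of basis set has a 6.4 kcal/mol reaction energy in electronic energy between the minima at the two ends of the path at B3LYP-D3(BJ)/6-31G(d)//B3LYP-D3(BJ)/def2-SVP in the gas phase. The next functional has a 14.1 kcal/mol reaction energy in electronic energy between the minima at the two ends of the path at PBE0-D3(BJ)/def2-SVP//B3LYP-D3(BJ)/def2-SVP in the gas phase. The one after it has a 9.5 kcal/mol reaction energy in electronic energy between the minima at the two ends of the path at ωB97X-D/def2-SVP//B3LYP-D3(BJ)/def2-SVP in the gas phase. That same functional on the other basis set has a 16.6 kcal/mol reaction energy in electronic energy between the minima at the two ends of the path at ωB97X-D/def2-TZVP//B3LYP-D3(BJ)/def2-SVP in the gas phase. The last level has a 15.3 kcal/mol reaction energy in electronic energy between the minima at the two ends of the path at ωB97M-V/def2-TZVP//B3LYP-D3(BJ)/def2-SVP in the gas phase.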